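`O=C(C(F)(F)F)[C@:4]1(C(F)(F)F)[CH2:7][C:3](=O)[O:6]1`

Bonds C7-C4 and O6-C3 are the two that have to break in `O=C(C(F)(F)F)[C@:4]1(C(F)(F)F)[CH2:7][C:3](=O)[O:6]1>>O=[C:3]=[CH2:7].O=C(C(F)(F)F)[C:4](C(F)(F)F)=[O:6]`. The step drawn here, read from left to right, is a [2+2] cycloreversion of a beta-lactone to a ketene and a carbonyl compound.

What does the starting molecule look like? `O=[C:3]1[CH2:7][C@:4](C(=O)C(F)(F)F)(C(F)(F)F)[O:6]1` holds a four-membered ring of C3, C7, C4 and O6. C3 is a carbonyl carbon: it has a double bond to an oxygen outside the ring and single bonds to the ring oxygen O6 and to the methylene carbon C7. C4 is a stereocentre as drawn: it is bonded to O6 and C7 and carries one trifluoromethyl group and one trifluoroacetyl group.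

Where do the ring atoms end up? Breaking the two bonds cuts the ring into two fragments of two ring atoms each. C3 and C7 make up the ketene `[CH2:7]=[C:3]=O`, with C7 as its methylene end. C4 and O6 make up `O=C(C(=O)C(F)(F)F)C(F)(F)F`, in which two carbonyl carbons are bonded to each other and each bears a trifluoromethyl group.

Which bonds are made? C7-C3 rises to a double bond, and C4-O6 rises to a double bond. Each of these lies on a link already present in the ring, and no bond forms between atoms that were unbonded in the drawn reactant. C4 has three neighbours in the product, and the stereocentre is gone.

Nothing was optimised in a solvent model: the gas-phase geometries are kept, and the energy in such a model is computed on them as they are; every barrier here is an electronic energy at B3LYP-D3(BJ)/def2-SVP; the zero of every barrier is the reactant at its lowest located minimum. For this step a barrier of 49.2 kcal/mol in a conductor-like polarizable continuum model of acetonitrile stands beside one of 49.8 kcal/mol in the SMD (solvation model based on density) continuum model of acetonitrile, a shift of +0.6 kcal/mol with the change of model. In the class as counted, 167 steps, the same change of model shifts the barrier by +0.5 kcal/mol in the median, and by +0.3 kcal/mol to +0.8 kcal/mol in eight of ten; this step, itself counted, lies within that span. For a further step that belongs to this class, the barrier in the SMD model of acetonitrile is estimated as the one in the conductor-like model of acetonitrile plus 0.5 kcal/mol, plus or minus 0.3 kcal/mol, the farthest that the span runs from its median; such a margin leaves each model's own error aside; more than half of the median shift is margin here (0.3 kcal/mol of 0.5 kcal/mol): the direction carries to a further step, the size much less so. This step's barrier by the rule is 49.2 kcal/mol plus 0.5 kcal/mol, which is 49.7 kcal/mol, beside 49.8 kcal/mol computed in the SMD model of acetonitrile, so that 0.1 kcal/mol lies between the two, inside the margin; with nothing added the gap would be 0.6 kcal/mol.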